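Let us put the starting molecule on the board and read it slowly: `C[CH:5]([N:4]=[C:3]=O)[C:8](=O)O`. C5 is the hub. It carries a methyl group, a hydrogen, the nitrogen N4 of an isocyanate group and the carbon C8 of a carboxylic acid group. N4 is doubly bonded to C3, and C3 carries its own oxygen. C8 carries a carbonyl oxygen and a hydroxyl group. Two carbonyl-type carbons, C3 and C8, both sit within reach of the same small frame, and we have two ways of reshuffling it.

Path 2 is `C[CH:5]([N:4]=[C:3]=O)[C:8](=O)O>>C[CH:5]1[C:3](=O)[N:4]1[C:8](=O)O`. Here C5-C3 forms, C8-N4 forms, and C5-C8 breaks. The acid group leaves C5 for N4, and C3 comes round to bond with C5, so the product holds a three-membered ring. At the transition state the reacting atoms form a ring of four atoms.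

Path 1 is `C[CH:5]([N:4]=[C:3]=O)[C:8](=O)[OH:6]>>C/[C:5](=[N:4]/[C:3](=O)[OH:6])[CH:8]=O`. We relabel the same reactant to show the hydroxyl oxygen O6 on C8, and we write H5 for the hydrogen on C5. C8-H5 forms and C3-O6 forms; C5-H5 breaks and C8-O6 breaks. The hydrogen goes to C8, the hydroxyl group goes to C3, C5-N4 rises to a double bond, and C3-N4 drops to a single bond. The reacting atoms form a ring of six atoms at the transition state.

What do we want to know? How far has each bond come at each saddle point? How evenly do the bonds of each path change? How high is each barrier from the common reactant?

We take path 2 to its saddle point, where the optimised structure has 1.58 Å for C5-C3 and 1.64 Å for C8-N4 and 1.73 Å for C5-C8 at the transition state of path 2. To speak of progress we need a yardstick: bond orders are Wiberg bond orders in the IAO basis, at B3LYP-D3(BJ)/def2-SVP. On that yardstick, the three forming and breaking bonds have made 58% of their change in bond order on average at the transition state of path 2. Which of the three is out in front? In the calculation, at the transition state of path 2, C8-N4 is less advanced than C5-C3, and at the transition state of path 2, C5-C3 is further along than C5-C8.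

Now path 1, whose saddle point shows 1.19 Å for C8-H5 and 2.06 Å for C3-O6 and 1.90 Å for C5-H5 and 1.51 Å for C8-O6 at the transition state of path 1. Here the four forming and breaking bonds have made 55% of their change in bond order on average. How does the hydrogen shift stand against the hydroxyl shift? For the forming pair, C8-H5 is further along than C3-O6 at the transition state of path 1, and at the transition state of path 1, C8-H5 is further along than C8-O6. For the breaking bond to hydrogen, at the transition state of path 1, C5-H5 is further along than C3-O6, and at the transition state of path 1, C5-H5 is further along than C8-O6.

Where along the way do the two saddle points lie? By the computed bond orders, the transition state is central in both paths. How evenly do the bonds move? Side by side, the synchronicity at the transition state of path 1, 0.66, is smaller than that at the transition state of path 2, 0.84.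

Now we need energies, and a convention for them: what follows is electronic energy at ωB97M-V/def2-TZVP on geometries from B3LYP-D3(BJ)/def2-SVP in the gas phase wherever nothing else is named, with each barrier counted from the minimum at the reactant end of the path. We begin with the two product sides: the reaction energy in electronic energy between the minima at the two ends of the path at ωB97M-V/def2-TZVP//B3LYP-D3(BJ)/def2-SVP in the gas phase on path 1, 18.6 kcal/mol, is lower than that on path 2, 31.5 kcal/mol.

Then the barriers from the shared reactant: going from path 1 to path 2 raises the barrier in electronic energy above the minimum at the reactant end of the path at ωB97M-V/def2-TZVP//B3LYP-D3(BJ)/def2-SVP in the gas phase by 13.8 kcal/mol, from 75.9 kcal/mol to 89.7 kcal/mol. The geometry's own level offers a second look at each. Path 1 has a 75.6 kcal/mol barrier in electronic energy above the minimum at the reactant end of the path at B3LYP-D3(BJ)/def2-SVP in the gas phase on path 1. Path 2 has a 92.3 kcal/mol barrier in electronic energy above the minimum at the reactant end of the path at B3LYP-D3(BJ)/def2-SVP in the gas phase on path 2.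

As for the verdict, path 1 is favoured over path 2, of the paths computed.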